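The forecaster had before it the two drawn molecules, the list of bonds that change, and the method to be used; it had no geometry of the saddle point, no energy and no bond order. For naming, partner A is `[H]/N=N\[CH:1]=N\[H]`, which bears C1 and H1, and partner B is `[CH2:3]=[C:6](C)N`, which bears C3 and C6. In the drawn structures C3 is the methylene end of a carbon-carbon double bond, and C6, its other end, carries a methyl group and an amino group. C1 carries H1 and stands between an imino nitrogen and an azo group. In the step C3-C1 forms, C6-H1 forms and C1-H1 breaks, and the four reacting atoms make up a ring of four at the transition state.

The forecaster reasoned that a transfer through so small a ring would be costly on its own. It expected the amino group on C6 to push electrons toward C3, and it expected the two nitrogen groups on C1 to take up the charge that would build there. The forecaster argued that the two events should assist each other, so that the barrier should come out reduced from that of a nonpolar case while still staying above that of a six-centre process. For the geometry it expected the new carbon-carbon contact to be roughly midway at the saddle point, and it expected the new bond from C6 to H1 to be still clearly stretched there. The forecaster judged that a sigma bond would be bought at the price of a pi bond, so that the transition state should be central.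

The geometry comes first. The calculation gives 1.70 Å for C6-H1 and 1.54 Å for C3-C1 and 1.26 Å for C1-H1 at the transition state. On the meaning of the next quantities, the bond orders are of Wiberg's kind, in the IAO basis and the charges are IAO charges, at B3LYP-D3(BJ)/def2-SVP. By that measure C3-C1 has covered 92% of the way to its product bond order at the transition state, while C6-H1 has covered 25% of the way to its product bond order. For the bond that breaks, C1-H1 has covered 34% of the way to its product bond order. As to the sequence, along the path C3-C1 changes before C6-H1, and the path runs in two stages through a single transition state, with no minimum between them. Charge also moves between the molecules: partner B has given up 0.46 e of charge at the transition state.

For the energies a convention is needed: energies are given in electronic energy at ωB97M-V/def2-TZVP//B3LYP-D3(BJ)/def2-SVP in the gas phase, unless something else is named, and a barrier is counted from the complex of the two partners. The calculation gives a 44.3 kcal/mol barrier in electronic energy above the complex of the two partners at ωB97M-V/def2-TZVP//B3LYP-D3(BJ)/def2-SVP in the gas phase. The two ends of the path are separated by a reaction energy of -16.5 kcal/mol in electronic energy between the minima at the two ends of the path at ωB97M-V/def2-TZVP//B3LYP-D3(BJ)/def2-SVP in the gas phase.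

The verdicts can now be taken item by item. On the height of the climb, the blind forecast of 36.0 kcal/mol for the barrier in electronic energy above the complex of the two partners at ωB97M-V/def2-TZVP//B3LYP-D3(BJ)/def2-SVP in the gas phase came out 8.3 kcal/mol too low. On the bond to hydrogen, the blind forecast of 1.45 Å for C6-H1 at the transition state came out 0.25 Å too short. On the carbon-carbon bond, the forecast of 2.15 Å for C3-C1 came out 0.61 Å too long. On the place of the saddle point along the path, on average the three forming and breaking bonds stand at 50% of their change in bond order, and the blind forecast that the transition state would be central holds: the transition state is central.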